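`[CH:3]#[N+:2][CH2-:5].COC[C:6]#[C:9]C`

Take a look with me at the two structures as drawn. In both reactions `[CH:3]#[N+:2][CH2-:5]` meets an alkyne, and the alkyne carbon C9 carries a methyl group. The other alkyne carbon, C6, carries the group that varies: methoxymethyl in `C[C:9]#[C:6]COC`, ethyl in `C[C:9]#[C:6]CC`. Which bonds must form? C3-C9 forms, and C5-C6 forms. The change therefore sits directly on an atom that gains a bond. Both groups join C6 through a methylene carbon. That methylene carries a methyl group in the ethyl member and a methoxy group in the methoxymethyl member. The ring that closes in `COCC1=C(C)C=NC1` has five atoms, and the same size of ring closes in `CCC1=C(C)C=NC1`.

What should that one oxygen do? The forecaster reasoned that it would withdraw electron density through the saturated carbon and leave the alkyne poorer in electrons. The forecaster thought that the filled orbital of the other partner would then donate into the empty orbital of the alkyne across a smaller energy gap. The forecaster concluded that the methoxymethyl member should have the lower barrier, and it guessed a figure for the gap.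

Barriers are counted from the complex of the two partners; unless something else is named they are given in electronic energy, in the gas phase, at ωB97M-V/def2-TZVP//B3LYP-D3(BJ)/def2-SVP. On the order of the two members, the blind forecast that the methoxymethyl member would have the lower barrier holds: the barrier in electronic energy above the complex of the two partners at ωB97M-V/def2-TZVP//B3LYP-D3(BJ)/def2-SVP in the gas phase for the ethyl member, 14.9 kcal/mol, is higher than that for the methoxymethyl member, 13.7 kcal/mol. The blind forecast of 1.0 kcal/mol for the gap by which the methoxymethyl member would lie below the other, both barriers taken in electronic energy above the complex of the two partners at ωB97M-V/def2-TZVP//B3LYP-D3(BJ)/def2-SVP in the gas phase, came out 0.2 kcal/mol too small, which counts as a hit. Going from the ethyl member to the methoxymethyl member, the barrier in electronic energy above the complex of the two partners at ωB97M-V/def2-TZVP//B3LYP-D3(BJ)/def2-SVP in the gas phase of the methoxymethyl member lies 1.2 kcal/mol below that of the ethyl member.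

Now you look at each transition state. The varied group stands on C6. The next bond to ask about is C5-C6, the new bond at that atom. Here C5-C6 at the transition state of the methoxymethyl member, 2.47 Å, is longer than that bond at the transition state of the ethyl member, 2.43 Å. Within the methoxymethyl member, C5-C6 at the transition state of the methoxymethyl member, 2.47 Å, is longer than C3-C9, 2.43 Å. For the ethyl member, the optimised structure has C3-C9 at 2.46 Å and C5-C6 at 2.43 Å at the transition state of the ethyl member.

Next you need the charges. By bond order is meant the Wiberg bond order in the IAO basis, by charge the IAO charge, at B3LYP-D3(BJ)/def2-SVP. What sits on C6, the atom that bears the group? The charge on C6 at the transition state of the methoxymethyl member, -0.13 e, is more negative than that at the transition state of the ethyl member, -0.10 e. And the other reacting atoms? The two members are about the same in the C3-C9 distance, the charge on C3, the charge on C5 and the charge on C9, all at the transition state.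

How evenly do the two new bonds come along? At the transition state of the methoxymethyl member, C5-C6 and C3-C9 are about equally far along, and C5-C6 and C3-C9 are about equally far along at the transition state of the ethyl member. Where on the path do these saddle points stand? The transition state is early in both members. And where does the step end? The reaction energy in electronic energy between the minima at the two ends of the path at ωB97M-V/def2-TZVP//B3LYP-D3(BJ)/def2-SVP in the gas phase for the ethyl member, -88.0 kcal/mol, is higher than that for the methoxymethyl member, -89.9 kcal/mol.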